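Question: how does the open chain `CC(/C=C\N)=C\N` close to the four-membered ring `CC1=C[C@@H](N)[C@H]1N`, where on the path does the transition state lie, and how high is the climb?

Start with what the drawn structures show. The labelled reaction is `C[C:5](/[CH:1]=[CH:9]\N)=[CH:8]\N>>C[C:5]1=[CH:1][C@@H:9](N)[C@H:8]1N`. Four carbons react. C5 carries a methyl group and is drawn with a double bond to C8. C1 carries a hydrogen and is drawn with a double bond to C9. An amino group sits on C8 and another on C9, the two ends of the chain. In the product these two ends are joined, so the reacting atoms make a ring of four. C8-C9 forms as the new bond. C5-C8 drops to a single bond and C1-C9 drops to a single bond. C5-C1 rises to a double bond. Nothing is drawn as breaking.

What would one expect from this alone? The forecaster reasoned that the ends would rotate toward each other in one pericyclic motion with no bond to break, so that the path should have no intermediate and no hidden second part. The forecaster argued that both amino groups would be conjugated with the open chain and would give this up once their carbons become saturated. It reasoned that closing a small ring should cost energy as well, so that the step should be strongly uphill. From that uphill course the forecaster inferred that the transition state would come late. The barrier was expected to exceed that of the closure of the unsubstituted chain.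

Now follow the path from the reactant end. Two conventions come in here: unless something else is named, an energy here is an electronic energy at B3LYP-D3(BJ)/def2-SVP in the gas phase, and a barrier is counted from the minimum at the reactant end of the path, and bond orders are Wiberg bond orders in the IAO basis and charges are IAO charges.

The thing to look at is the distance between the two amino-bearing carbons. The calculation gives a point on the way up: 26% into the stretch of the path in which the bonds change, the electronic energy at B3LYP-D3(BJ)/def2-SVP in the gas phase stands at 33.0 kcal/mol above the minimum at the reactant end of the path; C8-C9 is 2.46 Å long (bond order 0.17).

Next, look at the same pair of atoms at the top of the profile. There the calculation finds that 57% into that stretch the energy stands at 43.5 kcal/mol; C8-C9 is 2.16 Å long (bond order 0.47).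

On the location of the top, the transition state comes at 57% of the stretch of the path in which the bonds change. On the position: the blind forecast that the transition state would be late does not hold: judged by how far the bond changes have come, the transition state is central. On the shape of the path: the forecast that the path would run in one stage holds: the path has a single stage.

How high is the climb? The calculation gives a barrier of 43.5 kcal/mol in electronic energy above the minimum at the reactant end of the path at B3LYP-D3(BJ)/def2-SVP in the gas phase. On the same geometries the second method gives a barrier of 43.8 kcal/mol in electronic energy above the minimum at the reactant end of the path at ωB97M-V/def2-TZVP//B3LYP-D3(BJ)/def2-SVP in the gas phase. On the height: the blind forecast of 40.0 kcal/mol for the barrier in electronic energy above the minimum at the reactant end of the path at B3LYP-D3(BJ)/def2-SVP in the gas phase came out 3.5 kcal/mol too low.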